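Which bonds change in `O=[C:5]=[CH:7]Br.C1C[CH:4]=[CH:3]O1>>O=[C:5]1[C@H:7](Br)[C@H:4]2CCO[C@@H:3]12`, and what sits at the reacting atoms? The step drawn here, read from left to right, is a [2+2] cycloaddition of a ketene with an alkene to a cyclobutanone. In the ketene `O=[C:5]=[CH:7]Br`, C7 carries a bromine and a hydrogen, and its neighbour C5 carries the doubly bonded oxygen. The alkene `[CH:4]1=[CH:3]OCC1` is a five-membered ring of one oxygen and four carbons. Its double bond joins C3 and C4, each of which carries a hydrogen; C3 is bonded to the ring oxygen and C4 to a methylene group. The new bond C7-C4 forms, and the new bond C5-C3 forms. C7-C5 drops to a single bond, and C3-C4 drops to a single bond. The product `O=[C:5]1[C@H:7](Br)[C@H:4]2CCO[C@@H:3]12` holds a four-membered ring of C5, C7, C4 and C3, fused to the five-membered ring through C3 and C4. C7, C4 and C3 are stereocentres as drawn. Barriers are told in electronic energy, at B3LYP-D3(BJ)/def2-SVP; no structure was relaxed in a solvent model: each such model acts on the gas-phase geometries as they are; the zero of every barrier is the separated molecules. This step's barrier is 18.2 kcal/mol in the gas phase and 15.6 kcal/mol in a conductor-like polarizable continuum model of toluene: the change of medium shifts the barrier by -2.6 kcal/mol. Across the 79 steps counted in this class, a median shift of -1.7 kcal/mol is found, and a span of -3.1 kcal/mol to -0.9 kcal/mol for eight of ten; this step is one of the counted; it lies within that span. For a further step that belongs to this class, take 1.7 kcal/mol off its barrier in the gas phase to estimate the one in the conductor-like model of toluene, plus or minus 1.4 kcal/mol, the farthest that the span runs from its median; the margin takes up the spread of the shift: how near a continuum model comes to a real solvent is another matter; at 1.4 kcal/mol the margin is over half of the median's 1.7 kcal/mol: the rule says which way the barrier shifts rather than how far. Carried out on this step, the rule gives 18.2 kcal/mol less 1.7 kcal/mol, that is 16.5 kcal/mol; computed in the conductor-like model of toluene, the barrier is 15.6 kcal/mol, a distance of 0.9 kcal/mol, inside the margin; with nothing taken off the gap would be 2.6 kcal/mol.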